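Which bonds change when this sulfur ring opens, and what does the calculation say of the step?

Start with the drawing: `C[C:2]1(C)[S:8][CH:3]=[CH:6][CH:4]=[C:5]1C(F)(F)F>>C[C:2](C)=[C:5](C(F)(F)F)/[CH:4]=[CH:6]\[CH:3]=[S:8]`. Two methyl groups sit on C2, the carbon bonded to S8, and the trifluoromethyl group sits on C5, the ring neighbour of C2. The step drawn here, read from left to right, is a six-electron ring opening of a 2H-thiopyran, in which the bond from sulfur to the saturated ring carbon breaks, to an open-chain thiocarbonyl compound with a cis middle double bond.

The molecule on the left is a six-membered ring of one sulfur and five carbons. Its sulfur, S8, has two partners, C2 and C3. C2 bears no hydrogen: its four bonds go to S8, C5 and the two methyl carbons. C3 carries one hydrogen and is drawn double to C6. C6, also with one hydrogen, is bonded singly to C4, and C4, with one hydrogen of its own, is drawn double to C5. C5 is bonded singly to C2.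

The molecule on the right is an open chain with S8 at one end and C2 at the other. Here S8 has C3 as its one partner. S8-C2 breaks. S8-C3 rises to a double bond, and that is the thiocarbonyl end of the chain. C2-C5 rises to a double bond, and C4-C6 rises to a double bond. C5-C4 drops to a single bond, and C6-C3 drops to a single bond.

A reaction energy is the difference between the reactant and the product, each at its lowest located minimum; both levels are run on one set of geometries, from B3LYP-D3(BJ)/def2-SVP; the energies are electronic, in the gas phase. For this step the calculation gives a reaction energy of 19.1 kcal/mol at B3LYP-D3(BJ)/def2-SVP and of 22.0 kcal/mol at ωB97M-V/def2-TZVP; the shift is +2.9 kcal/mol. Over 290 counted steps of this class, the median shift is +5.6 kcal/mol, with eight of ten between +3.8 kcal/mol and +7.0 kcal/mol; this step, one of those counted, lies under that span. Given a further step of the class, the class's rule gives that step's reaction energy at ωB97M-V/def2-TZVP as the one at B3LYP-D3(BJ)/def2-SVP plus 5.6 kcal/mol, give or take 1.8 kcal/mol, that span's farthest reach from its median; the margin tells how well the one level can stand in for the other in this class, not how accurate either is. Worked on this step, 19.1 kcal/mol plus 5.6 kcal/mol makes 24.7 kcal/mol, where ωB97M-V/def2-TZVP gives 22.0 kcal/mol; the difference, 2.7 kcal/mol, is outside the margin.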